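Here on the board we have `COc1c[n:5][c:2]([N:3]=[N+:8]=[N-:4])s1>>COc1c[n:5]2[c:2](s1)[n:3][n:8][n:4]2`. Let us read it slowly. C2 sits between the ring nitrogen N5 and the sulfur, and it carries the azide through N3. N8 is the middle azide nitrogen and N4 is its end. The methoxy group stands on the ring carbon bonded to sulfur, and one further ring carbon, bearing hydrogen, links that carbon to N5.

The step drawn here, read from left to right, is an azide-tetrazole ring closure.

The new bond is N5-N4. On the right of the arrow, a new five-membered ring shares an edge with the old one.

What might we think before any energy is on the board? The forecaster reasoned that the azide would have to bend back toward N5. It reasoned, mistakenly, that the lone pair on N5 would be partly tied up in the ring, when in fact that pair lies in the ring plane, outside the aromatic π system. On that reasoning, the forecaster expected that bending, with some lost ring stabilisation, to set a moderate barrier. The forecaster argued that a second conjugated ring should favour the closed form. It expected the methoxy group to feed electron density toward N5. The forecaster expected a mildly exothermic step overall.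

So how high is the climb? First we fix our terms: unless something else is named, an energy here is an electronic energy at ωB97M-V/def2-TZVP on geometries from B3LYP-D3(BJ)/def2-SVP in the gas phase, and a barrier is counted from the reactant at its lowest located minimum. For this saddle point, the calculation gives a barrier in electronic energy above the reactant at its lowest located minimum at ωB97M-V/def2-TZVP//B3LYP-D3(BJ)/def2-SVP in the gas phase that comes to 22.7 kcal/mol. The blind forecast of 22.0 kcal/mol for the barrier in electronic energy above the reactant at its lowest located minimum at ωB97M-V/def2-TZVP//B3LYP-D3(BJ)/def2-SVP in the gas phase came out 0.7 kcal/mol too low, which counts as a hit.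

Now we walk up the ladder of energies. The first rung is a barrier in electronic energy with zero-point energy above the reactant at its lowest located minimum at ωB97M-V/def2-TZVP//B3LYP-D3(BJ)/def2-SVP in the gas phase that comes to 21.9 kcal/mol. On the next rung we write a barrier in enthalpy above the reactant at its lowest located minimum at ωB97M-V/def2-TZVP//B3LYP-D3(BJ)/def2-SVP in the gas phase that comes to 21.4 kcal/mol. Then comes a barrier in free energy (harmonic, 1 atm) above the reactant at its lowest located minimum at ωB97M-V/def2-TZVP//B3LYP-D3(BJ)/def2-SVP in the gas phase that comes to 22.4 kcal/mol. Our next variant is a barrier in free energy (low modes after Grimme, 1 atm) above the reactant at its lowest located minimum at ωB97M-V/def2-TZVP//B3LYP-D3(BJ)/def2-SVP in the gas phase that comes to 22.4 kcal/mol.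

The standard state of a dissolved species is the reference concentration at which its free energy is quoted. The two remaining entries are a barrier in free energy (harmonic, 1 M) above the reactant at its lowest located minimum at ωB97M-V/def2-TZVP//B3LYP-D3(BJ)/def2-SVP in the gas phase that comes to 22.4 kcal/mol and a barrier in free energy (low modes after Grimme, 1 M) above the reactant at its lowest located minimum at ωB97M-V/def2-TZVP//B3LYP-D3(BJ)/def2-SVP in the gas phase that comes to 22.4 kcal/mol.

Now we leave the structures alone and change the method. Keeping the structures of the saddle point and of the minima on both sides as B3LYP-D3(BJ)/def2-SVP gave them, the barrier in electronic energy above the reactant at its lowest located minimum in the gas phase is 24.5 kcal/mol at B3LYP-D3(BJ)/def2-SVP, 20.9 kcal/mol at B3LYP-D3(BJ)/6-31G(d), 25.6 kcal/mol at M06-2X/6-311+G(d,p), 24.2 kcal/mol at M06-2X/6-31G(d) and 22.7 kcal/mol at ωB97M-V/def2-TZVP. Taking the alternatives in turn, set against B3LYP-D3(BJ)/def2-SVP, B3LYP-D3(BJ)/6-31G(d)//B3LYP-D3(BJ)/def2-SVP lowers the barrier, counted from the reactant at its lowest located minimum, by 3.5 kcal/mol, both in electronic energy in the gas phase. Next, set against B3LYP-D3(BJ)/def2-SVP, M06-2X/6-311+G(d,p)//B3LYP-D3(BJ)/def2-SVP raises the barrier, counted from the reactant at its lowest located minimum, by 1.2 kcal/mol, both in electronic energy in the gas phase. Then, set against B3LYP-D3(BJ)/def2-SVP, M06-2X/6-31G(d)//B3LYP-D3(BJ)/def2-SVP moves the barrier, counted from the reactant at its lowest located minimum, by 0.3 kcal/mol, which counts as about the same, both in electronic energy in the gas phase.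

Last, we surround the molecule with continuum media. Going from the gas phase to a conductor-like polarizable continuum model of toluene at B3LYP-D3(BJ)/def2-SVP, in electronic energy, moves the barrier, counted from the reactant at its lowest located minimum, by 0.5 kcal/mol, which counts as about the same. Going from the gas phase to a conductor-like polarizable continuum model of acetonitrile at B3LYP-D3(BJ)/def2-SVP, in electronic energy, moves the barrier, counted from the reactant at its lowest located minimum, by 0.9 kcal/mol, which counts as about the same. Going from the gas phase to the SMD (solvation model based on density) continuum model of acetonitrile at B3LYP-D3(BJ)/def2-SVP, in electronic energy, lowers the barrier, counted from the reactant at its lowest located minimum, by 1.4 kcal/mol.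

Where does the step lead? We write down a reaction energy in electronic energy between the minima at the two ends of the path at ωB97M-V/def2-TZVP//B3LYP-D3(BJ)/def2-SVP in the gas phase that comes to -2.4 kcal/mol. We add a reaction energy in electronic energy between the minima at the two ends of the path at B3LYP-D3(BJ)/def2-SVP in the gas phase that comes to 5.1 kcal/mol. We also note a reaction energy in electronic energy between the separate, relaxed molecules of the two sides at ωB97M-V/def2-TZVP//B3LYP-D3(BJ)/def2-SVP in the gas phase that comes to -2.6 kcal/mol. The blind forecast of -6.0 kcal/mol for the reaction energy in electronic energy between the separate, relaxed molecules of the two sides at ωB97M-V/def2-TZVP//B3LYP-D3(BJ)/def2-SVP in the gas phase came out 3.4 kcal/mol too low.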